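Start with what sits where in `C[C:7](=[O:6])[O:5][C@@H:4](C=O)[CH2:9]C(F)(F)F>>C[C:7]([OH:6])=[O:5].O=C/[CH:4]=[CH:9]/C(F)(F)F`. C4 bears the ester oxygen O5 and a carbonyl group that stays intact on the way to the product. Its neighbour C9 bears a trifluoromethyl group and a hydrogen, H9. O5 is joined to C7, and C7 holds a methyl group and the double-bonded O6.

What has to change? Compare the two sides. O6 picks up H9, so H9-O6 forms and H9-C9 breaks. C4-O5 breaks as well. C9-C4 rises to a double bond, O5-C7 rises to a double bond, and C7-O6 drops to a single bond. You end up with acetic acid and an alkene that carries the carbonyl group and the trifluoromethyl group.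

As drawn, from left to right, this step is an ester pyrolysis (syn elimination of an acid from a carboxylic or carbonic ester).

Where does the geometry come from? The saddle point and the minima on both sides were optimised at B3LYP-D3(BJ)/def2-SVP, in gas phase, and every other level here is a single point on those geometries. At the saddle point the reacting atoms H9, O6, C7, O5, C4 and C9 form a ring of six atoms. That saddle point is s-cis: the oxygen of the carbonyl group on C4 is on the same side of its bond to C4 as the forming double bond C9-C4.

So what is open? What does each other level do to the barrier, how high is the barrier at each level, and what reaction energy belongs to each?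

What follows is electronic energy at B3LYP-D3(BJ)/def2-SVP in the gas phase, with each barrier counted from the reactant at its lowest located minimum, wherever nothing else is named.

Take the shifts one level at a time, beginning with the level that keeps the basis set. Set against B3LYP-D3(BJ)/def2-SVP, B3LYP/def2-SVP//B3LYP-D3(BJ)/def2-SVP moves the barrier, counted from the reactant at its lowest located minimum, by 0.4 kcal/mol: the two values count as about the same; both barriers are in electronic energy in the gas phase.

Now a different functional, with its smaller basis set.  Set against B3LYP-D3(BJ)/def2-SVP, M06-2X/6-311+G(d,p)//B3LYP-D3(BJ)/def2-SVP raises the barrier, counted from the reactant at its lowest located minimum, by 6.5 kcal/mol; both barriers are in electronic energy in the gas phase.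

Keep that functional and change the basis set. Set against B3LYP-D3(BJ)/def2-SVP, M06-2X/def2-TZVP//B3LYP-D3(BJ)/def2-SVP raises the barrier, counted from the reactant at its lowest located minimum, by 6.7 kcal/mol; both barriers are in electronic energy in the gas phase.

Two levels remain, and here is the first of them. Set against B3LYP-D3(BJ)/def2-SVP, PBE0-D3(BJ)/def2-TZVP//B3LYP-D3(BJ)/def2-SVP moves the barrier, counted from the reactant at its lowest located minimum, by 0.7 kcal/mol: the two values count as about the same; both barriers are in electronic energy in the gas phase.

And here is the second. Set against B3LYP-D3(BJ)/def2-SVP, ωB97M-V/def2-TZVP//B3LYP-D3(BJ)/def2-SVP raises the barrier, counted from the reactant at its lowest located minimum, by 4.2 kcal/mol; both barriers are in electronic energy in the gas phase.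

And the barriers themselves, in the same order of levels? With the geometry's own level at the head, keeping the structures of the saddle point and of the minima on both sides as B3LYP-D3(BJ)/def2-SVP gave them, the barrier in electronic energy above the reactant at its lowest located minimum in the gas phase is 46.7 kcal/mol at B3LYP-D3(BJ)/def2-SVP, 46.3 kcal/mol at B3LYP/def2-SVP, 53.2 kcal/mol at M06-2X/6-311+G(d,p), 53.4 kcal/mol at M06-2X/def2-TZVP, 47.4 kcal/mol at PBE0-D3(BJ)/def2-TZVP and 50.9 kcal/mol at ωB97M-V/def2-TZVP.

Now the reaction energies, in that order again. For the step you have just read, the geometry's own level has a reaction energy of 21.1 kcal/mol between the separate, relaxed molecules of the two sides, in electronic energy at B3LYP-D3(BJ)/def2-SVP in the gas phase. Next on the list stands a reaction energy of 15.4 kcal/mol between the separate, relaxed molecules of the two sides, in electronic energy at B3LYP/def2-SVP//B3LYP-D3(BJ)/def2-SVP in the gas phase. The third entry is a reaction energy of 19.6 kcal/mol between the separate, relaxed molecules of the two sides, in electronic energy at M06-2X/6-311+G(d,p)//B3LYP-D3(BJ)/def2-SVP in the gas phase. Changing the basis set brings you to a reaction energy of 18.8 kcal/mol between the separate, relaxed molecules of the two sides, in electronic energy at M06-2X/def2-TZVP//B3LYP-D3(BJ)/def2-SVP in the gas phase. Then you meet a reaction energy of 18.2 kcal/mol between the separate, relaxed molecules of the two sides, in electronic energy at PBE0-D3(BJ)/def2-TZVP//B3LYP-D3(BJ)/def2-SVP in the gas phase. The list closes with a reaction energy of 18.5 kcal/mol between the separate, relaxed molecules of the two sides, in electronic energy at ωB97M-V/def2-TZVP//B3LYP-D3(BJ)/def2-SVP in the gas phase.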